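Bonds to track in `[H]/N=[CH:2]\[O:3][CH2:8]O>>O[CH:8]=[O:3].N=[CH2:2]`: C2-H8, C8-H8, C2-O3 and C8-O3. In this step a carbon-hydrogen bond forms, a carbon-hydrogen bond breaks, a carbon-oxygen bond breaks and a carbon-oxygen single bond becomes a double bond; the steps of its class, steps that start from one molecule, taken from two public data sets and computed anew, all share this pattern of bonds between the same elements. In the steps of one class the same bonds change and the same ones share an atom; the members have at most 9 non-hydrogen atoms.

Notes on the reactant: one open-chain molecule, with two carbons, one nitrogen and two oxygens as its heavy atoms and no ring as drawn. The chain starts at an imine nitrogen that carries a hydrogen and is double-bonded to C2. C2 carries one hydrogen of its own and a single bond to O3. O3 bridges to C8 through another single bond, and C2 and C8 have no bond between them, O3 being their sole link. C8 carries O3, a hydroxyl group and two hydrogens, and H8 is one of those two hydrogens.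

H8 changes carbon: C8-H8 breaks and C2-H8 forms. C2-O3 breaks, which cuts the molecule in two, and C8-O3 rises to a double bond. At the saddle point the reacting atoms C2, O3, C8 and H8 form a ring of four atoms. Two molecules come out. One is formic acid, where O3 is now a carbonyl oxygen on C8. The other is methanimine, where C2 now bears two hydrogens, the former H8 among them, and no oxygen.

Counted from the minimum at the reactant end of the path: electronic energies, gas phase, geometries from B3LYP-D3(BJ)/def2-SVP throughout. Between B3LYP-D3(BJ)/def2-SVP and ωB97M-V/def2-TZVP this step's barrier moves by +4.2 kcal/mol: from 68.3 kcal/mol to 72.5 kcal/mol. For that change the class's median is +2.5 kcal/mol over 64 steps computed alike; eight of ten lie between +1.3 kcal/mol and +4.9 kcal/mol; this step lies inside that span. For a next step of this class computed alike, add the class's median to its barrier at B3LYP-D3(BJ)/def2-SVP and allow 2.4 kcal/mol either way for the barrier at ωB97M-V/def2-TZVP: it held in eight of ten or more of these steps. If nothing is added, this step's barrier at B3LYP-D3(BJ)/def2-SVP is 4.2 kcal/mol off the one at ωB97M-V/def2-TZVP; with the median added the sum reads 70.8 kcal/mol and misses by 1.7 kcal/mol: within the allowance. This step is one of the 64 steps counted.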